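In `FC(F)(F)c1cccc([C@H:4]2[CH:7]=[CH:1][O:6]2)c1>>FC(F)(F)c1cccc(/[CH:4]=[CH:7]/[CH:1]=[O:6])c1`, the one group other than hydrogen that sits on the reacting atoms outside the ring is an aryl ring, which stands on C4 and carries a trifluoromethyl group meta to that attachment. The step drawn here, read from left to right, is a four-electron ring opening of a 2H-oxete.

The four-membered ring of the reactant runs C4, C7, C1, O6, with O6 closing back onto C4. C4 is the saturated ring carbon and a stereocentre: it holds a hydrogen, the aryl ring, C7 and O6. C7 and C1 are the alkene carbons of the ring, joined by a double bond, and each holds one hydrogen. O6 is the ring's one heteroatom, with single bonds to C1 and C4, which places the oxygen on an alkene carbon at one side and on the saturated carbon at the other. Between the aryl carbon that holds C4 and the aryl carbon that holds the trifluoromethyl group lies one unsubstituted ring carbon.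

Between the two sides, O6-C4 breaks, O6-C1 rises to a double bond, C7-C4 rises to a double bond, and C1-C7 drops to a single bond. No atom enters or leaves, and neither the aryl ring nor the trifluoromethyl group has a bond among these changes. The product is an open chain: C1 now bears O6 as an aldehyde oxygen, and the new alkene between C4 and C7 is drawn trans, with the aryl ring on C4 and the aldehyde carbon C1 on C7 at opposite sides, and C4 is a stereocentre no longer.

The geometries come from B3LYP-D3(BJ)/def2-SVP; the barriers, electronic energies in the gas phase, count from the reactant at its lowest located minimum. From M06-2X/def2-TZVP to ωB97M-V/def2-TZVP this step's barrier goes from 24.2 kcal/mol to 21.6 kcal/mol: by -2.6 kcal/mol. Over 206 steps of the class, computed alike, that change has a median of -2.7 kcal/mol; its middle eight tenths run from -3.1 kcal/mol to -2.3 kcal/mol: this step lies inside that span. Add the class's median to a barrier at M06-2X/def2-TZVP: in eight of ten or more of these steps the sum lay within 0.4 kcal/mol of the barrier at ωB97M-V/def2-TZVP; on a next step of the class allow for as much. On this step itself 24.2 kcal/mol with the median added gives 21.5 kcal/mol, 0.1 kcal/mol from the 21.6 kcal/mol at ωB97M-V/def2-TZVP: within that allowance.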